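`Clc1ccc([N:7]=[N+:2]=[N-:9])cc1.C1[CH:4]=[CH:8]1`

Ring first: the reacting atoms N7, N2, N9, C8 and C4 make a ring of five atoms at the transition state, with three nitrogens from one molecule and two carbons from the other.

The nitrogens belong to para-chlorophenyl azide, `Clc1ccc([N:7]=[N+:2]=[N-:9])cc1`. This is a benzene ring with chlorine on one carbon and the azide chain on the carbon opposite. Along the chain, N7 is the nitrogen bonded to the benzene ring, N2 is the middle nitrogen with a formal plus charge, and N9 is the terminal nitrogen with a formal minus charge. Double bonds are drawn from N7 to N2 and from N2 to N9.

The carbons belong to cyclopropene, `C1[CH:4]=[CH:8]1`, a three-membered ring. C4 and C8 are joined by a double bond, each carries one hydrogen, and the third ring atom is a methylene group bonded to both. The para-chlorophenyl group on N7 is the one substituent in the system, and it stands on a reacting atom.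

Now the bond changes. N7-C4 forms and N9-C8 forms in the same step. N7-N2 drops to a single bond, and C4-C8 drops to a single bond. N2 and N9 are drawn doubly bonded in both the azide and the product, and their formal charges are gone in the product.

The product is `Clc1ccc([N:7]2[N:2]=[N:9][C@H:8]3C[C@@H:4]23)cc1`, a neutral bicycle. Its five-membered triazoline ring runs N7, N2, N9, C8, C4 and is fused along C4-C8 to a cyclopropane ring, whose third corner is the original methylene group. The para-chlorophenyl group stays on N7, with its chlorine still opposite that nitrogen. C4 and C8 each keep their hydrogen, and N9 carries no substituent.

This reaction's class has a card, which rests on 52 reactions of our own computing; each is, as drawn, a 1,3-dipolar cycloaddition of an azide to an alkene, and has a path that joins its two ends; all of them pair an azide with a cyclopropene. Energies are electronic energies at ωB97M-V/def2-TZVP//B3LYP-D3(BJ)/def2-SVP in the gas phase; a barrier counts from the separated molecules. The card's barriers have a median of 14.8 kcal/mol; eight of ten lie between 13.7 kcal/mol and 15.8 kcal/mol. With each member left out in turn, the median of the others misses its barrier by 0.9 kcal/mol on the mean and comes within two kcal/mol for 90% of them. Left out in its turn, this reaction is given 14.8 kcal/mol. Calculated, the barrier is 14.3 kcal/mol. Against the card's middle eight tenths this barrier lies inside the span. At 0.5 kcal/mol too high, the estimate's miss is about as large as the card's mean error of 0.9 kcal/mol. At the saddle point, for N7-C4 eight of ten of the card's reactions have 2.21 Å to 2.31 Å, the card estimates 2.25 Å, and the calculation gives 2.25 Å; for N9-C8 eight of ten of the card's reactions have 2.19 Å to 2.26 Å, the card estimates 2.23 Å, and the calculation gives 2.23 Å. By how far its bonds have changed, this is an early transition state.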